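Look at the two structures and find the single change: one hydrogen on the triple bond gives way to a methylthio group. The hydrogen member is `O=c1o[cH:1][cH:7][cH:8][cH:9]1.[CH:6]#[CH:2]>>O=C1O[C@H:1]2[CH:7]=[CH:8][C@@H:9]1[CH:6]=[CH:2]2`, and the methylthio member is `O=c1o[cH:1][cH:7][cH:8][cH:9]1.CS[C:2]#[CH:6]>>CS[C:2]1=[CH:6][C@H:9]2C(=O)O[C@@H:1]1[CH:7]=[CH:8]2`. Where does the group sit? It sits on C2, and C2 is an atom that gains a bond: C1-C2 forms, joining C2 to the ring carbon next to the ring oxygen. The other new bond, C9-C6, forms at the other end of the triple bond, between C6, which bears hydrogen in both members, and the ring carbon next to the carbonyl group.

That leaves you three questions. What happens to the barrier when the group goes on? What happens to C1-C2, the bond at the carbon that carries the group? And what happens to C9-C6, one atom away from it?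

Take the barrier. Throughout, the level is ωB97M-V/def2-TZVP//B3LYP-D3(BJ)/def2-SVP in the gas phase and the energies are given in electronic energy, unless something else is named; a barrier is counted from the separated molecules. In the calculation, going from the hydrogen member to the methylthio member lowers the barrier in electronic energy above the separated molecules at ωB97M-V/def2-TZVP//B3LYP-D3(BJ)/def2-SVP in the gas phase by 2.5 kcal/mol, from 23.3 kcal/mol to 20.8 kcal/mol.

Now go to the transition state of each member, and start at the carbon that carries the group. How long is the new bond there? C1-C2 at the transition state of the methylthio member, 2.27 Å, is longer than that bond at the transition state of the hydrogen member, 2.18 Å. And what do you find at the other end of the triple bond? C9-C6 at the transition state of the methylthio member, 2.20 Å, is shorter than that bond at the transition state of the hydrogen member, 2.27 Å.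

Next, read each member on its own. For the hydrogen member, C1-C2 at the transition state of the hydrogen member, 2.18 Å, is shorter than C9-C6, 2.27 Å. For the methylthio member, C9-C6 at the transition state of the methylthio member, 2.20 Å, is shorter than C1-C2, 2.27 Å.

How far have the two bonds come? Here by bond order is meant the Wiberg bond order in the IAO basis, at B3LYP-D3(BJ)/def2-SVP. On that measure, the two members are about the same in the mean share of their change in bond order that the two forming bonds have made and the synchronicity, all at the transition state. And where on the path do these saddle points stand? The transition state is early in both members.

Where does each step end? The calculation says that the reaction energy in electronic energy between the separate, relaxed molecules of the two sides at ωB97M-V/def2-TZVP//B3LYP-D3(BJ)/def2-SVP in the gas phase for the methylthio member, -41.0 kcal/mol, is lower than that for the hydrogen member, -39.2 kcal/mol.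

Now compare the same pair at the level of the geometries, where the optimised structures give this: the barrier in electronic energy above the separated molecules at B3LYP-D3(BJ)/def2-SVP in the gas phase for the methylthio member, 16.8 kcal/mol, is lower than that for the hydrogen member, 19.6 kcal/mol.

Does the barrier go along with the C1-C2 distance at the transition state?

In this pair the lower barrier in electronic energy above the separated molecules at ωB97M-V/def2-TZVP//B3LYP-D3(BJ)/def2-SVP in the gas phase goes with the longer C1-C2 distance at the transition state.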